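`C[C@@:4]1(c2ccncc2)[CH2:6][CH:8]=[N:2]1`

One change between the two structures: the group on C4 is 4-pyridyl in one member and 3-furyl in the other. Everything else stays put, the methyl on C4 included. As drawn, the 4-pyridyl member is `C[C@@:4]1(c2ccncc2)[CH2:6][CH:8]=[N:2]1>>C/[C:4](c1ccncc1)=[N:2]\[CH:8]=[CH2:6]` and the 3-furyl member is `C[C@@:4]1(c2ccoc2)[CH2:6][CH:8]=[N:2]1>>C/[C:4](c1ccoc1)=[N:2]\[CH:8]=[CH2:6]`.

Both reactants are four-membered rings with one nitrogen in the ring. Reading the atoms off: C4 is joined to N2 and to C6, C6 is joined to C8, and C8 is joined to N2 by a double bond. C6-C4 breaks and the ring opens. N2-C4 rises to a double bond, C6-C8 rises to a double bond, and C8-N2 drops to a single bond. The product is an open chain with a methylene end at C6. The varied group sits directly on a reacting atom: C4 is the carbon at which C6-C4 breaks. N2, C6 and C8 are drawn the same in both members.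

Open questions for myself: what does the swap do to the barrier? How far has the breaking bond gone at each transition state? What charge sits on the two carbons of that bond? Where does each member end up?

Convention for these notes: energies are given in electronic energy at ωB97M-V/def2-TZVP//B3LYP-D3(BJ)/def2-SVP in the gas phase and a barrier is counted from the reactant at its lowest located minimum, unless something else is named. For the barrier itself, going from the 4-pyridyl member to the 3-furyl member lowers the barrier in electronic energy above the reactant at its lowest located minimum at ωB97M-V/def2-TZVP//B3LYP-D3(BJ)/def2-SVP in the gas phase by 2.2 kcal/mol, from 36.7 kcal/mol to 34.5 kcal/mol.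

Now the two transition states. For the bond and charge language here, bond orders are Wiberg bond orders in the IAO basis and charges are IAO charges, at B3LYP-D3(BJ)/def2-SVP. Start with C6-C4, the bond that breaks at the carbon carrying the group. How far has it come, and what does C4 carry? The two members are about the same in the share of its change in bond order that C6-C4 has made and the charge on C4, all at the transition state. As for where the saddle point sits, the transition state is central in both members.

The other end of the breaking bond is C6. What charge does it carry at the saddle point? The 4-pyridyl member shows -0.36 e on C6 at the transition state of the 4-pyridyl member, and the 3-furyl member shows -0.38 e on C6 at the transition state of the 3-furyl member.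

Where does each member end? Both arrive at the open chain, and the reaction energy in electronic energy between the reactant and the product, each at its lowest located minimum at ωB97M-V/def2-TZVP//B3LYP-D3(BJ)/def2-SVP in the gas phase for the 3-furyl member, -6.6 kcal/mol, is lower than that for the 4-pyridyl member, -4.7 kcal/mol.

Last, for the method behind the geometries, the barrier in electronic energy above the reactant at its lowest located minimum at B3LYP-D3(BJ)/def2-SVP in the gas phase for the 4-pyridyl member, 31.6 kcal/mol, is higher than that for the 3-furyl member, 29.6 kcal/mol.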